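The ring of atoms in which the bonds change in `N#Cc1cccc([C:3]([CH2:6][CH2:5][CH:1]=[CH2:8])=[CH2:7])c1>>N#Cc1cccc([C:3](=[CH2:6])[CH2:7][CH2:8][CH:1]=[CH2:5])c1` has six members at the saddle point, C7, C3, C6, C5, C1 and C8, and its shape there is a chair. Read from the drawing, C3 carries the cyano-substituted benzene ring and a methylene end, C7, by a double bond, and from C3 a chain runs through C6 and C5 to C1, which is double-bonded to C8. Across the arrow, C8-C7 forms and C5-C6 breaks. In the drawn structures, C3-C7 drops to a single bond, C8-C1 drops to a single bond, C6-C3 rises to a double bond and C1-C5 rises to a double bond. As drawn, from left to right, this step is a Cope rearrangement. The molecules on the two sides of this step are the same, though atoms have changed places: the step is degenerate.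

The saddle point and the minima on both sides were optimised at B3LYP-D3(BJ)/def2-SVP in the gas phase, and every other level below is a single point on those geometries. How high does the saddle point stand above the reactant at that level? What reaction energy comes out? And how far do those numbers differ from one level to the next? Unless something else is named, barriers are counted from the reactant at its lowest located minimum and given in electronic energy, in the gas phase, at B3LYP-D3(BJ)/def2-SVP. The step then carries a barrier of 29.8 kcal/mol in electronic energy above the reactant at its lowest located minimum at B3LYP-D3(BJ)/def2-SVP in the gas phase. For the two ends of the step there is a reaction energy that comes to 0.0 kcal/mol in electronic energy between the reactant and the product, each at its lowest located minimum at B3LYP-D3(BJ)/def2-SVP in the gas phase.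

The remaining levels come one functional after another, and within a functional one basis set after another. The opening single point returns a barrier of 30.3 kcal/mol in electronic energy above the reactant at its lowest located minimum at B3LYP/6-31G(d)//B3LYP-D3(BJ)/def2-SVP in the gas phase, with a reaction energy that comes to 0.0 kcal/mol in electronic energy between the reactant and the product, each at its lowest located minimum at B3LYP/6-31G(d)//B3LYP-D3(BJ)/def2-SVP in the gas phase. Set against B3LYP-D3(BJ)/def2-SVP, B3LYP/6-31G(d)//B3LYP-D3(BJ)/def2-SVP moves the barrier, counted from the reactant at its lowest located minimum, by 0.5 kcal/mol: the two values count as about the same; both barriers are in electronic energy in the gas phase. The next basis set in the series brings a barrier of 30.8 kcal/mol in electronic energy above the reactant at its lowest located minimum at B3LYP/def2-SVP//B3LYP-D3(BJ)/def2-SVP in the gas phase, alongside a reaction energy that comes to 0.0 kcal/mol in electronic energy between the reactant and the product, each at its lowest located minimum at B3LYP/def2-SVP//B3LYP-D3(BJ)/def2-SVP in the gas phase. Set against B3LYP-D3(BJ)/def2-SVP, B3LYP/def2-SVP//B3LYP-D3(BJ)/def2-SVP moves the barrier, counted from the reactant at its lowest located minimum, by 1.0 kcal/mol: the two values count as about the same; both barriers are in electronic energy in the gas phase.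

A different functional enters with a barrier of 28.0 kcal/mol in electronic energy above the reactant at its lowest located minimum at PBE0-D3(BJ)/def2-TZVP//B3LYP-D3(BJ)/def2-SVP in the gas phase, and with a reaction energy that comes to 0.0 kcal/mol in electronic energy between the reactant and the product, each at its lowest located minimum at PBE0-D3(BJ)/def2-TZVP//B3LYP-D3(BJ)/def2-SVP in the gas phase. How large is the shift here? Set against B3LYP-D3(BJ)/def2-SVP, PBE0-D3(BJ)/def2-TZVP//B3LYP-D3(BJ)/def2-SVP lowers the barrier, counted from the reactant at its lowest located minimum, by 1.8 kcal/mol; both barriers are in electronic energy in the gas phase.

The final functional in the series comes with two basis sets. The first of them yields a barrier of 33.8 kcal/mol in electronic energy above the reactant at its lowest located minimum at ωB97X-D/def2-SVP//B3LYP-D3(BJ)/def2-SVP in the gas phase, next to a reaction energy that comes to 0.0 kcal/mol in electronic energy between the reactant and the product, each at its lowest located minimum at ωB97X-D/def2-SVP//B3LYP-D3(BJ)/def2-SVP in the gas phase. Set against B3LYP-D3(BJ)/def2-SVP, ωB97X-D/def2-SVP//B3LYP-D3(BJ)/def2-SVP raises the barrier, counted from the reactant at its lowest located minimum, by 4.0 kcal/mol; both barriers are in electronic energy in the gas phase. The second yields a barrier of 35.1 kcal/mol in electronic energy above the reactant at its lowest located minimum at ωB97X-D/def2-TZVP//B3LYP-D3(BJ)/def2-SVP in the gas phase, next to a reaction energy that comes to 0.0 kcal/mol in electronic energy between the reactant and the product, each at its lowest located minimum at ωB97X-D/def2-TZVP//B3LYP-D3(BJ)/def2-SVP in the gas phase. Set against B3LYP-D3(BJ)/def2-SVP, ωB97X-D/def2-TZVP//B3LYP-D3(BJ)/def2-SVP raises the barrier, counted from the reactant at its lowest located minimum, by 5.3 kcal/mol; both barriers are in electronic energy in the gas phase.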